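`CC/[CH:3]=[CH:1]/[CH:5]=[O:9].CO/[CH:8]=[CH:4]/C`

An ethyl group stands on C3 of `CC/[CH:3]=[CH:1]/[CH:5]=[O:9]`, whose chain runs from C3 through C1 and C5 to the aldehyde oxygen O9. In `CO/[CH:8]=[CH:4]/C` a methoxy group stands on C8 and a methyl group on C4. The step as drawn is `CC/[CH:3]=[CH:1]/[CH:5]=[O:9].CO/[CH:8]=[CH:4]/C>>CC[C@@H:3]1[CH:1]=[CH:5][O:9][C@H:8](OC)[C@H:4]1C`.

Read from left to right, C3-C4 and O9-C8 are the two new bonds, and a six-membered ring closes through C3, C1, C5, O9, C8 and C4. C3-C1 drops to a single bond, C5-O9 drops to a single bond, C4-C8 drops to a single bond, and C1-C5 rises to a double bond. The methoxy group ends up on the ring carbon C8, next to the ring oxygen O9.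

As drawn, from left to right, this step is a hetero-Diels-Alder reaction of a heterodiene with an alkene. The donor group on the alkene sits under the heterodiene's two inner atoms, and the group on the alkene's other carbon points away from them.

The drawing leaves the energy of the step open. How high is the barrier, which value does it take in each kind of energy, and where does the step end?

One convention comes before any number: unless something else is named, an energy here is an electronic energy at ωB97M-V/def2-TZVP on geometries from B3LYP-D3(BJ)/def2-SVP in the gas phase and a barrier is counted from the separated molecules. For this saddle point the calculation gives a 19.1 kcal/mol barrier in electronic energy above the separated molecules at ωB97M-V/def2-TZVP//B3LYP-D3(BJ)/def2-SVP in the gas phase.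

What happens to that value once molecular vibration enters? Zero-point energy is the vibrational energy that a molecule keeps even in its lowest state. With this term included, the step has a 20.9 kcal/mol barrier in electronic energy with zero-point energy above the separated molecules at ωB97M-V/def2-TZVP//B3LYP-D3(BJ)/def2-SVP in the gas phase.

Where does the barrier stand as an enthalpy? The climb comes out as a 20.1 kcal/mol barrier in enthalpy above the separated molecules at ωB97M-V/def2-TZVP//B3LYP-D3(BJ)/def2-SVP in the gas phase.

And as a free energy? The harmonic treatment gives a 34.3 kcal/mol barrier in free energy (harmonic, 1 atm) above the separated molecules at ωB97M-V/def2-TZVP//B3LYP-D3(BJ)/def2-SVP in the gas phase.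

What does the treatment of the low modes do to this value? Handling them after Grimme brings a 34.8 kcal/mol barrier in free energy (low modes after Grimme, 1 atm) above the separated molecules at ωB97M-V/def2-TZVP//B3LYP-D3(BJ)/def2-SVP in the gas phase.

What remains is the standard state, for each of these two treatments. The harmonic route arrives at a 32.4 kcal/mol barrier in free energy (harmonic, 1 M) above the separated molecules at ωB97M-V/def2-TZVP//B3LYP-D3(BJ)/def2-SVP in the gas phase. The route with the Grimme low modes arrives at a 32.9 kcal/mol barrier in free energy (low modes after Grimme, 1 M) above the separated molecules at ωB97M-V/def2-TZVP//B3LYP-D3(BJ)/def2-SVP in the gas phase.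

That leaves the end of the path, where the six-membered ring stands closed.

The step ends with a -25.7 kcal/mol reaction energy in electronic energy between the minima at the two ends of the path at B3LYP-D3(BJ)/def2-SVP in the gas phase.

The same step carries a -29.5 kcal/mol reaction energy in electronic energy between the minima at the two ends of the path at ωB97M-V/def2-TZVP//B3LYP-D3(BJ)/def2-SVP in the gas phase.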